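What could a forecaster see here, and what could it not? It had the structures on both sides and the bonds that change, and it had no number from the calculation. The reaction as drawn is `c1(-c2ccccc2)c(nn[c:8]([O-:4])c1C(=O)C)-c1ccccc1.[CH3:9][Br:3]>>c1c(-c2c(C(C)=O)[c:8]([O:4][CH3:9])nnc2-c2ccccc2)cccc1.[Br-:3]`. In kind, the step is a displacement of halide from an alkyl halide by an aryloxide. In the drawing, O4 is bonded to C8 of a six-membered ring that holds two adjacent nitrogens, and O4 bears the negative charge. An acetyl group and two phenyl groups stand on the other three ring carbons. O4-C9 forms and C9-Br3 breaks. The product side has the methyl group bonded to O4, with bromide as a separate anion.

What has to be known? Two things: how high the barrier is, and how long the two changing bonds are at the transition state. The forecaster pictured a backside displacement at the methyl carbon. It reasoned that the nucleophile should be weak for an oxygen anion. The forecaster thought that its charge would spread into the ring nitrogen next to C8 and onto the acetyl oxygen. A simple phenoxide would give a saddle point near the level of the separated molecules in electronic energy, and this delocalised anion should lie above that level. The forecaster reasoned that joining two molecules into one should add a further cost in free energy. The forecaster inferred a barrier from these two costs. It reasoned that the anion and bromide should be roughly comparable as leaving groups. It expected the departing bond to stretch and the forming bond to stay well beyond its final length.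

How large is the barrier, then? A neural network potential named OrbMol v2 provided the energies and coordinates. For the energies, barriers count from the separate molecules, as gas-phase free energy (low modes treated after Grimme, 1 atm and 298 K), unless said otherwise. The step has a barrier of 16.7 kcal/mol. The blind forecast of 14.0 kcal/mol for the barrier proved 2.7 kcal/mol too low. And how do the two sides compare? The calculation assigns the step a reaction energy of -0.9 kcal/mol between the isolated, relaxed molecules of both sides. The path was followed from a single starting conformer.

What remains is the structure of the saddle point. For its bonds, Wiberg bond orders and charges stem from GFN2-xTB. The optimised structure carries an O4-C9 bond order of 0.33 at the saddle point and a C9-Br3 bond order of 0.57, beside a C8-O4 bond order of 1.38. And the charge on each molecule? The bromomethane has taken up charge at the saddle point, and the substrate has given up charge at the transition state.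

Now the lengths, each to be read against its other side. For the bond to bromine, the reactant has C9-Br3 of length 1.96 Å at the path's start, and the saddle point has C9-Br3 of length 2.41 Å at the transition state. The guess of 2.35 Å for C9-Br3 ended up 0.06 Å too short. The new bond to oxygen comes to an O4-C9 distance of 1.42 Å at the product end of the path in the product, and the transition state shows O4-C9 measuring 2.00 Å at the saddle. The guess of 2.00 Å for O4-C9 was right to the printed digit. The potential was built to copy ωB97M-V/def2-TZVPD.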